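You asked: how high is the barrier of this step, and which of its numbers should I quote?

Start with what sits where in `CCO/[CH:8]=[CH:2]/[CH2:3][B:9](C)C>>CCO[C@@H:8]([CH:2]=[CH2:3])[B:9](C)C`. On the left, B9 carries two methyl groups and is bonded to C3, a methylene end. C3 is joined to C2, and C2 is double-bonded to C8, which carries the ethoxy group. On the right, B9 sits on C8, so boron and the ethoxy group share a carbon. B9-C8 forms and B9-C3 breaks, and C2-C8 drops to a single bond as C3-C2 rises to a double bond.

As drawn, from left to right, this step is a 1,3-borotropic shift of an allylboron compound.

Now reason from the structures, as the forecaster did. The forecaster reasoned that the empty orbital on boron would accept electron density from the alkene as the old carbon-boron bond loosened. Although the nucleophilic carbon of this enol ether is C2, the forecaster mistakenly held that the ethoxy group should make C8 a better nucleophile toward boron. The forecaster thought this would pull the barrier below that of the same chain lacking the ethoxy group. The forecaster expected the product to lose the conjugation of oxygen with the alkene and to carry a terminal alkene in place of an internal one. It reasoned that a weak contact between the oxygen lone pair and the empty boron orbital should outweigh neither loss, so the product should lie above the reactant.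

For the numbers that come now, energies are given in electronic energy at ωB97M-V/def2-TZVP//B3LYP-D3(BJ)/def2-SVP in the gas phase, unless something else is named, and a barrier is counted from the reactant at its lowest located minimum. The calculation assigns this step a barrier of 17.7 kcal/mol in electronic energy above the reactant at its lowest located minimum at ωB97M-V/def2-TZVP//B3LYP-D3(BJ)/def2-SVP in the gas phase. The blind forecast of 11.0 kcal/mol for the barrier in electronic energy above the reactant at its lowest located minimum at ωB97M-V/def2-TZVP//B3LYP-D3(BJ)/def2-SVP in the gas phase lies 6.7 kcal/mol under the calculated value.

Let us walk through the kinds of energy. The next kind brings a barrier of 18.6 kcal/mol in electronic energy with zero-point energy above the reactant at its lowest located minimum at ωB97M-V/def2-TZVP//B3LYP-D3(BJ)/def2-SVP in the gas phase. The enthalpy of activation is the heat content of the saddle point minus that of the reactant, with vibrations and thermal motion included. That kind comes to a barrier of 17.6 kcal/mol in enthalpy above the reactant at its lowest located minimum at ωB97M-V/def2-TZVP//B3LYP-D3(BJ)/def2-SVP in the gas phase. Going from electronic energy to enthalpy at B3LYP-D3(BJ)/def2-SVP in the gas phase moves the barrier, counted from the reactant at its lowest located minimum, by 0.1 kcal/mol, which counts as about the same.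

Free energy enters with a barrier of 21.1 kcal/mol in free energy (harmonic, 1 atm) above the reactant at its lowest located minimum at ωB97M-V/def2-TZVP//B3LYP-D3(BJ)/def2-SVP in the gas phase. Going from electronic energy to free energy (harmonic, 1 atm) at B3LYP-D3(BJ)/def2-SVP in the gas phase raises the barrier, counted from the reactant at its lowest located minimum, by 3.4 kcal/mol. The treatment of the low modes brings a barrier of 20.1 kcal/mol in free energy (low modes after Grimme, 1 atm) above the reactant at its lowest located minimum at ωB97M-V/def2-TZVP//B3LYP-D3(BJ)/def2-SVP in the gas phase. The standard state comes next, with a barrier of 21.1 kcal/mol in free energy (harmonic, 1 M) above the reactant at its lowest located minimum at ωB97M-V/def2-TZVP//B3LYP-D3(BJ)/def2-SVP in the gas phase. Both changes at once bring a barrier of 20.1 kcal/mol in free energy (low modes after Grimme, 1 M) above the reactant at its lowest located minimum at ωB97M-V/def2-TZVP//B3LYP-D3(BJ)/def2-SVP in the gas phase.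

Where does the count start? Every barrier so far runs from the reactant at its lowest located minimum. The minimum at the reactant end of the path is a starting point of its own, and from there the step has a barrier of 15.8 kcal/mol in electronic energy above the minimum at the reactant end of the path at ωB97M-V/def2-TZVP//B3LYP-D3(BJ)/def2-SVP in the gas phase.

Where does the step lead? The step shows a reaction energy in electronic energy between the minima at the two ends of the path at ωB97M-V/def2-TZVP//B3LYP-D3(BJ)/def2-SVP in the gas phase that comes to 6.0 kcal/mol. It also shows a reaction energy in electronic energy between the minima at the two ends of the path at B3LYP-D3(BJ)/def2-SVP in the gas phase that comes to 7.1 kcal/mol. It further shows a reaction energy in electronic energy between the separate, relaxed molecules of the two sides at ωB97M-V/def2-TZVP//B3LYP-D3(BJ)/def2-SVP in the gas phase that comes to 5.5 kcal/mol. The blind forecast of 3.0 kcal/mol for the reaction energy in electronic energy between the separate, relaxed molecules of the two sides at ωB97M-V/def2-TZVP//B3LYP-D3(BJ)/def2-SVP in the gas phase lies 2.5 kcal/mol under the calculated value.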